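`C/[C:5](=[N:3]/O)[O:6][CH:7]=O`

Making N3-C7 and breaking C7-O6 in `C/[C:5](=[N:3]/O)[O:6][CH:7]=O>>C[C:5]([N:3](O)[CH:7]=O)=[O:6]`: how high is the barrier of this step, and how far is it corrected?

The bonds that change in this step: a carbon-nitrogen bond forms, a carbon-oxygen bond breaks, a carbon-oxygen single bond becomes a double bond and a carbon-nitrogen double bond becomes a single bond; the members of its class, steps that start from one molecule, drawn from two public data sets and recomputed here, share this pattern. The class takes in which changing bonds share an atom and leaves out all else in a structure; in size the members go up to 9 non-hydrogen atoms.

The reactant is an open chain with no ring as drawn. C5 bears a methyl group, a double bond to N3 and a single bond to O6. N3 carries a hydroxyl group beside that double bond. O6 links C5 to C7, an ester oxygen between the two carbons. C7 is a formyl carbon, with one hydrogen and a doubly bonded oxygen of its own. N3 reaches C7 through C5 and O6, a path of three bonds. N3-C7 forms and C7-O6 breaks, and C7 exchanges an oxygen partner for a nitrogen one. C5-O6 rises to a double bond and N3-C5 drops to a single bond. At the saddle point N3, C5, O6 and C7 form a ring of four atoms. The product has the new bond N3-C7 and a carbonyl group at C5: N3 bears the hydroxyl group, an acetyl group through C5 and a formyl group through C7, and O6 is the carbonyl oxygen of the acetyl group.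

B3LYP-D3(BJ)/def2-SVP for energies, geometries and harmonic frequencies alike, an ideal gas at 298.15 K and 1 atm; in this class one molecule passes through the saddle point, and barriers count from the minimum at the reactant end of the path. From electronic to Gibbs free energy a barrier adds three changes: zero-point energy, thermal enthalpy, and entropy times minus the temperature. This step's barrier: 47.5 kcal/mol in electronic energy, 46.2 kcal/mol in free energy; the correction is -1.3 kcal/mol. The class is counted over 46 steps: their median correction is -1.9 kcal/mol, and four in five of them fall between -3.6 kcal/mol and -0.4 kcal/mol; the step told here lies inside that range. To estimate a further step of this class, take 1.9 kcal/mol off its electronic barrier and expect to be within 1.7 kcal/mol, as for at least four in five counted steps. Checked on this step itself: 45.6 kcal/mol from the rule, 46.2 kcal/mol from the calculation, a distance of 0.6 kcal/mol, inside the margin.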